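The cyclopropyl member: `FC(F)(F)c1ccc([N:8]=[N+:7]=[N-:6])cc1.C1CC1[CH:5]=[CH2:1]>>FC(F)(F)c1ccc([N:8]2[N:7]=[N:6][C@@H:5](C3CC3)[CH2:1]2)cc1`. The methoxy member: `FC(F)(F)c1ccc([N:8]=[N+:7]=[N-:6])cc1.CO[CH:5]=[CH2:1]>>CO[C@H:5]1[N:6]=[N:7][N:8](c2ccc(C(F)(F)F)cc2)[CH2:1]1`. As drawn, from left to right, either reaction is a 1,3-dipolar cycloaddition of an azide to an alkene.

The two structures differ in a single group, the one on C5: a cyclopropyl ring in the cyclopropyl member, a methoxy group in the methoxy member. Both reactions start from the same aryl azide, whose benzene ring bears a trifluoromethyl group para to the azide chain. That chain runs N8, N7, N6: N8 is bonded to the benzene ring, N7 is the central nitrogen with a formal positive charge, and N6 is the terminal nitrogen with a formal negative charge. The alkene partner is vinylcyclopropane in the cyclopropyl member and methyl vinyl ether in the methoxy member. In each alkene the double bond joins C1, a methylene end, to C5, which carries one hydrogen and the varied group. The cyclopropyl group is bonded to C5 through a ring carbon, the methoxy group through its oxygen. In both reactions two bonds form, N8-C1 and N6-C5, and no bond is drawn as breaking. C1-C5 drops to a single bond, and N8-N7 drops to a single bond. The varied group sits directly on a reacting atom. Each product is a five-membered ring of N8, N7, N6, C5 and C1 with one nitrogen-nitrogen double bond, the aryl group on N8 and the varied group on C5, drawn as a stereocentre.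

Both levels use one set of geometries, optimised at B3LYP-D3(BJ)/def2-SVP; a gap is called only where it is larger than 1.0 kcal/mol; a barrier means, for both members, the height above the separated molecules; all barriers here are electronic energies in the gas phase. At B3LYP-D3(BJ)/def2-SVP one finds a barrier of 14.1 kcal/mol for the cyclopropyl member and of 16.9 kcal/mol for the methoxy member; between the two lies a gap of 2.8 kcal/mol, the cyclopropyl member being the lower. At ωB97M-V/def2-TZVP the calculation gives 20.3 kcal/mol for the cyclopropyl member and 23.6 kcal/mol for the methoxy member: the cyclopropyl member has the lower barrier, by 3.3 kcal/mol. The barriers move by +6.2 kcal/mol for the cyclopropyl member and by +6.7 kcal/mol for the methoxy member between B3LYP-D3(BJ)/def2-SVP and ωB97M-V/def2-TZVP; taken as the methoxy member's barrier less the cyclopropyl member's, the gap is +2.8 kcal/mol at B3LYP-D3(BJ)/def2-SVP and +3.3 kcal/mol at ωB97M-V/def2-TZVP, a move of 0.5 kcal/mol. With 490 pairs of 505 reactions of this class counted, barriers move by 6.2 kcal/mol in the median, gaps by 0.4 kcal/mol, each taken without its sign; in eight of ten pairs the gap moves by 0.8 kcal/mol at most; where the gap is called at B3LYP-D3(BJ)/def2-SVP, in 278 pairs, the order holds at ωB97M-V/def2-TZVP in 240, turns in none and is too close to call in 38; this pair is among those counted. Where a further pair of the class comes in, the gap at B3LYP-D3(BJ)/def2-SVP carries over to ωB97M-V/def2-TZVP as it is, within 0.8 kcal/mol in eight cases of ten; a single barrier is another matter: its median move, 6.2 kcal/mol, is at least twice the gap's, 0.4 kcal/mol; none of these numbers says how accurate either level is. This pair's gap moves by 0.5 kcal/mol, within the allowance of 0.8 kcal/mol; the cyclopropyl member has the lower barrier at B3LYP-D3(BJ)/def2-SVP and at ωB97M-V/def2-TZVP alike: the order holds.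

How often such an estimate holds was counted on some computed cases of the class; for further cases it may hold less often.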